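What is the barrier of the step `COC(=O)C[C:9]#[N+:7][S-:2].C[C:1](C)=[N:3]C(F)(F)F>>COC(=O)C[C:9]1=[N:7][S:2][N:3](C(F)(F)F)[C:1]1(C)C`, and how many correct numbers can stand for it?

The bonds to be made are C9-C1 and S2-N3, and none is drawn as breaking. In `COC(=O)C[C:9]#[N+:7][S-:2]`, C9 carries the methylene group that leads to the ester group and is triply bound to N7, which holds the positive charge, while S2 is the terminal atom with the negative charge. In `C[C:1](C)=[N:3]C(F)(F)F`, C1 bears two methyl groups and is double-bonded to N3, which bears the trifluoromethyl group. C1-N3 drops to a single bond. C9-N7 is drawn triple on the left and double on the right. The product `COC(=O)CC1=NSN(C(F)(F)F)C1(C)C` holds a five-membered ring.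

As drawn, from left to right, this step is a 1,3-dipolar cycloaddition of a nitrile sulfide to an imine. This way round is one of two ways in which these two partners could add; calculation alone does not settle which way such partners take in an experiment.

Three questions are open. From which starting point is the climb counted? What happens to it when the same geometries go to other levels? What does a continuum medium do to it?

For the figures below, energies are given in electronic energy at ωB97M-V/def2-TZVP//B3LYP-D3(BJ)/def2-SVP in the gas phase and a barrier is counted from the separated molecules, unless something else is named. On that convention the calculation gives the step a 16.3 kcal/mol barrier above the separated molecules, in electronic energy at ωB97M-V/def2-TZVP//B3LYP-D3(BJ)/def2-SVP in the gas phase.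

Now the starting point. The separated molecules are one zero. The two partners, once brought together, form a complex, and this minimum is a second zero. For that zero the saddle point shows a 23.3 kcal/mol barrier above the complex of the two partners, in electronic energy at ωB97M-V/def2-TZVP//B3LYP-D3(BJ)/def2-SVP in the gas phase. How far apart do the two zeros lie on the level of the geometries? Counted from the complex of the two partners the barrier in electronic energy at B3LYP-D3(BJ)/def2-SVP in the gas phase is 9.9 kcal/mol higher than counted from the separated molecules. The depth of the complex is no sharp number here: in a double-zeta basis close partners borrow each other's basis functions, and that lowers both the complex and the transition state by a few kcal/mol against the separated molecules.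

What do other levels make of the same saddle point? The geometries stay as they are, and only the energy evaluation changes. With the saddle point and the minima on both sides kept as optimised at B3LYP-D3(BJ)/def2-SVP, the barrier in electronic energy above the separated molecules in the gas phase comes to 10.1 kcal/mol at B3LYP-D3(BJ)/def2-SVP, 14.9 kcal/mol at B3LYP-D3(BJ)/def2-TZVP, 17.9 kcal/mol at M06-2X/def2-TZVP and 16.3 kcal/mol at ωB97M-V/def2-TZVP. Each shift is read against the level on which the geometries were optimised. From B3LYP-D3(BJ)/def2-SVP to B3LYP-D3(BJ)/def2-TZVP//B3LYP-D3(BJ)/def2-SVP the barrier, counted from the separated molecules, rises by 4.8 kcal/mol; both barriers are in electronic energy in the gas phase. Likewise, from B3LYP-D3(BJ)/def2-SVP to M06-2X/def2-TZVP//B3LYP-D3(BJ)/def2-SVP the barrier, counted from the separated molecules, rises by 7.8 kcal/mol; both barriers are in electronic energy in the gas phase.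

Last comes the medium, in two continuum models of two solvents. Going from the gas phase to a conductor-like polarizable continuum model of acetonitrile at B3LYP-D3(BJ)/def2-SVP, in electronic energy, raises the barrier, counted from the separated molecules, by 5.4 kcal/mol, and going from the gas phase to the SMD (solvation model based on density) continuum model of acetonitrile at B3LYP-D3(BJ)/def2-SVP, in electronic energy, raises the barrier, counted from the separated molecules, by 6.1 kcal/mol. For the other solvent, going from the gas phase to a conductor-like polarizable continuum model of toluene at B3LYP-D3(BJ)/def2-SVP, in electronic energy, raises the barrier, counted from the separated molecules, by 2.8 kcal/mol, and going from the gas phase to the SMD (solvation model based on density) continuum model of toluene at B3LYP-D3(BJ)/def2-SVP, in electronic energy, raises the barrier, counted from the separated molecules, by 4.1 kcal/mol.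

Where does the step lead? The path ends with a reaction energy of -17.8 kcal/mol between the minima at the two ends of the path, in electronic energy at B3LYP-D3(BJ)/def2-SVP in the gas phase. The step carries a reaction energy of -28.6 kcal/mol between the minima at the two ends of the path, in electronic energy at ωB97M-V/def2-TZVP//B3LYP-D3(BJ)/def2-SVP in the gas phase.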